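`[H]/[N:9]=[C:11]1/[CH:14]=[C:8](N)N[C:7]1=C>>C=[C:7]1N[C:8]1(N)[CH:14]=[C:11]=[NH:9]` is the first reaction and `N[c:10]1[n:2][nH:5][n:4][cH:12]1>>[H]/[N:5]=[N:2]/[C@@H:10](N)[C:12]#[N:4]` is the second. Question to carry through these notes: of the contraction of an amino-substituted five-membered ring to a three-membered one and the opening of an aminotriazole with a hydrogen moving from carbon to carbon, which has the higher barrier in electronic energy, and how wide is the gap between the two when it is told as a free energy?

Reactant of the first reaction: `[H]/[N:9]=[C:11]1/[CH:14]=[C:8](N)N[C:7]1=C`. The ring has five members: C11, C14, C8, an unlabelled nitrogen that bears a hydrogen, and C7. C11 carries an exocyclic imine, a double bond to N9, and N9 has one hydrogen. C14 is a ring carbon with one hydrogen, drawn with a double bond to C8. C8 carries an amino group and is joined to the ring nitrogen. C7 links that nitrogen to C11 and carries an exocyclic methylene group. Bonds to hydrogen, counted off the drawing: one on N9, one on C14, two in the amino group, one on the ring nitrogen, two in the methylene group, seven in all.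

What changes here. C8-C7 forms across the ring, and C7-C11 breaks. C8 and C7 are already tied through the ring nitrogen; the new bond closes a three-membered ring, and the old ring is open at C11. C8-C14 drops to a single bond and C11-C14 rises to a double bond. The bond from C11 to N9 is drawn double at both ends of the reaction. Product: `C=[C:7]1N[C:8]1(N)[CH:14]=[C:11]=[NH:9]`. It is a three-membered ring of C7, C8 and nitrogen, with the methylene group still on C7 and the amino group still on C8. New is a side chain on C8 in which C14 is double-bonded to C11 and C11 to N9, with N9 keeping its hydrogen. Every hydrogen stays on the atom it started on. At the saddle point four of the five named atoms form a ring, and C11-N9, a bond that changes only in its computed order, lies outside it.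

Reactant of the second reaction: `N[c:10]1[n:2][nH:5][n:4][cH:12]1`. Again a ring of five: C10, N2, N5, N4, C12, meaning two neighbouring carbons and three nitrogens in a row. C10 carries the amino group. C12 carries H12. N5, the middle nitrogen, carries a hydrogen. Bonds to hydrogen: two in the amino group, one on N5, one from C12 to H12, four in all.

What changes here. C12-H12 breaks and C10-H12 forms: H12 goes from one ring carbon to its neighbour. N5-N4 breaks, and the ring is open. Product: `[H]/[N:5]=[N:2]/[C@@H:10](N)[C:12]#[N:4]`. It is a chain. N5, with its hydrogen, is double-bonded to N2; N2 is single-bonded to C10; C10 now has four different partners (N2, the amino group, the former H12, C12) and is drawn as a stereocentre; C12 and N4 make up a cyano group at the end of the chain. There is no ring in this product. At the saddle point the reacting atoms form a ring of six atoms.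

Alike, read off the drawings: each reactant is a five-membered ring with an amino group on a ring carbon and a hydrogen on a ring nitrogen; each rearranges into an isomer; each opens the starting ring at one bond and ends with a carbon-nitrogen multiple bond at the end of a chain; in each the carbon with the amino group goes from three partners to four. Not alike: one ring nitrogen against three; two exocyclic double bonds against none; the ring bond that goes is carbon-carbon in the one and nitrogen-nitrogen in the other; the new bond is carbon-carbon in the one and carbon-hydrogen in the other; one product keeps a ring, the other is a chain.

Sorting the pair by which atoms take part, one or more of the bonds that form or break in the second reaction end at a hydrogen atom, in the first reaction none does; both start from one molecule and end as one.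

The level is ωB97M-V/def2-TZVP on geometries from B3LYP-D3(BJ)/def2-SVP in the gas phase throughout; each barrier is counted from the minimum at the reactant end of the path. A frequency calculation at B3LYP-D3(BJ)/def2-SVP gives the zero-point and thermal terms; the temperature is 298.15 K. From electronic energy to free energy, the first reaction's barrier in kcal/mol reads 92.5 (electronic energy), 88.1 (zero-point energy added), 88.8 (enthalpy), 86.9 (free energy, harmonic, 1 atm), 87.2 (free energy, low modes after Grimme, 1 M). For the second reaction, in kcal/mol: 91.3 in electronic energy, 88.0 with zero-point energy, 87.9 as an enthalpy, 87.9 as a free energy (harmonic, 1 atm), 87.9 as a free energy (low modes after Grimme, 1 M). Moving the standard state from 1 atm to 1 M leaves both free-energy barriers as they are: in each reaction one species goes in and one saddle point comes out. Apart from the standard state, the last step moves the first reaction's barrier by +0.3 and the second's by 0.0 kcal/mol: the low modes' treatment after Grimme.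

Back to the opening question, ring contraction against triazole opening: the first reaction's barrier is the higher by 1.2 kcal/mol in electronic energy; in free energy (low modes after Grimme, 1 M) no more than 1.0 kcal/mol lies between the two. Contraction and opening side by side again: adding zero-point energy moves the first reaction's barrier by -4.4 and the second reaction's by -3.3 kcal/mol: the first reaction's step is the lower by 1.1 kcal/mol. Bonds to hydrogen were counted off the drawings above, and the first reaction has seven modes above 2,500 cm-1 in the reactant and seven at the saddle point; the second has four and three; in both the first count equals the number of bonds to hydrogen atoms. With C12-H12 among the bonds that break, of the two zero-point steps the modes above 2,500 cm-1 give -0.6 in the first reaction and -4.9 kcal/mol in the second, 4.3 kcal/mol apart, the lower in the second reaction; all other modes together give -3.8 in the first and +1.6 kcal/mol in the second. Against the run of pairs of this kind, of which 79 in 100 show it, the reaction with a hydrogen among the atoms whose bonds form or break does not have the lower zero-point step. For the contraction to the three-membered ring, among the 2,894 reactions from one molecule with no hydrogen among the atoms whose bonds form or break, whose changing bonds close a ring of four, the zero-point step has a median of -1.9 and its first and last tenth at -3.3 and -0.8 kcal/mol: the first reaction's, -4.4 kcal/mol, lies below the first. And for the carbon-to-carbon move of H12, the second reaction's zero-point step, -3.3 kcal/mol, lies between the first and the last tenth of the 830 reactions from one molecule, where a hydrogen goes from carbon to carbon: median -3.7, first and last tenth -5.2 and -2.7 kcal/mol.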